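Nitrogen groups sit on all three reacting carbons in the drawing of this step: `[H]/N=[C:5](/N)[C:7](C)(N)[C-:2]=[NH2+:9]>>[H]/N=[C:5](N)\[C:2]([NH2:9])=[C:7](\C)N`. A class here gathers steps in which the same bonds change; in this step a carbon-carbon bond forms, a carbon-carbon bond breaks, a carbon-carbon single bond becomes a double bond and a carbon-nitrogen double bond becomes a single bond; its fellow members are steps that start from one molecule, from a public data set, recomputed here. The class takes in which changing bonds share an atom and leaves out all else in a structure; in size the members go up to 10 non-hydrogen atoms. The reactant is a single open-chain molecule. C5 is the carbon of an amidine group: it carries an amino group and a double bond to an imine nitrogen with one hydrogen, and its remaining bond runs to C7. C7 has four non-hydrogen neighbours: a methyl group, an amino group, C5 and C2. C2 carries no hydrogen, has C7 and N9 as its two neighbours, and is drawn with a formal negative charge. N9 bears two hydrogens and the formal positive charge, and C2-N9 is drawn as a double bond. In the step, C5-C7 breaks and C2-C5 forms, so the amidine group passes from C7 to the neighbouring C2. C2-N9 drops to a single bond and C2-C7 rises to a double bond. At the saddle point C2, C5 and C7 make up a three-membered ring, with N9 outside it. The product carries no formal charges: its new double bond C2-C7 joins C2, now bearing the amidine group and the amino group N9, to C7, now bearing a methyl and an amino group. Counted from the minimum at the reactant end of the path: electronic energies, gas phase, geometries from B3LYP-D3(BJ)/def2-SVP throughout. This step's barrier is 21.8 kcal/mol at M06-2X/def2-TZVP and 23.2 kcal/mol at ωB97M-V/def2-TZVP: it moves by +1.4 kcal/mol. Its class, 137 steps computed alike, has a median of +2.1 kcal/mol for that change, with eight of ten from +1.2 kcal/mol to +2.8 kcal/mol: this step lies inside that span. The barrier at ωB97M-V/def2-TZVP of a next step computed alike is estimated by its barrier at M06-2X/def2-TZVP with the class's median added, give or take 0.9 kcal/mol: in the class itself that held for eight of ten or more of the steps. With nothing added this step's barriers at M06-2X/def2-TZVP and at ωB97M-V/def2-TZVP lie 1.4 kcal/mol apart; adding the median gives 23.9 kcal/mol and leaves 0.7 kcal/mol: within the allowance. The 137 steps counted include this step.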